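Student: In this rearrangement, does the carbon-oxygen bond let go while the new carbon-carbon bond closes, and where on the way does the energy peak?

Tutor: Let us begin at the reactant end of the path, with every bond still as drawn. The reactant is `C/[CH:7]=[CH:3]/[CH2:5][O:2]/[CH:6]=[CH:1]/CC#N`. Read the chain through its labels: C7 is double-bonded to C3, C3 carries the methylene carbon C5, C5 is bonded to the ether oxygen O2, O2 is bonded to C6, and C6 is double-bonded to C1. C7 bears a methyl group, and C1 bears the methylene group that leads to the cyano group. The product is `C[C@H:7]([CH:3]=[CH2:5])[C@@H:1](CC#N)[CH:6]=[O:2]`. Comparing the two drawings tells us what has to happen. C1-C7 forms. O2-C5 breaks. C6-O2 rises to a double bond, giving the aldehyde, and C5-C3 rises to a double bond, giving the terminal vinyl group. C1-C6 drops to a single bond, and C3-C7 drops to a single bond. The six labelled atoms are the reacting atoms, and at the transition state they form a ring of six atoms with a boat shape.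

The drawings leave several things open. How high is the barrier? Where along the path is the transition state? Do the bond that forms and the bond that breaks change side by side, or one after the other?

Two conventions are needed to follow the path. On the energies, barriers are counted from the minimum at the reactant end of the path; unless something else is named they are given in electronic energy, in the gas phase, at B3LYP-D3(BJ)/def2-SVP. On the bonds, bond orders are Wiberg bond orders in the IAO basis.

Now walk along the path and keep your eye on two distances, the one between C1 and C7 and the one between O2 and C5. On the way up, at 24% of the stretch of the path in which the bonds change the electronic energy at B3LYP-D3(BJ)/def2-SVP in the gas phase is 26.5 kcal/mol above the minimum at the reactant end of the path, with C1-C7 at 2.65 Å (bond order 0.11), O2-C5 at 1.82 Å (0.58). Set the two bond orders there next to each other and hold them in mind.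

What is the height of the top? The calculation gives a barrier of 30.1 kcal/mol in electronic energy above the minimum at the reactant end of the path at B3LYP-D3(BJ)/def2-SVP in the gas phase. With the same geometries, the second level yields a barrier of 36.9 kcal/mol in electronic energy above the minimum at the reactant end of the path at ωB97M-V/def2-TZVP//B3LYP-D3(BJ)/def2-SVP in the gas phase. As for its place, the transition state comes at 43% of the stretch of the path in which the bonds change.

Next, look at the same two pairs of atoms on the product side of the top, where the aldehyde and the vinyl group of the drawn product are the things to look for. There, at 96% of the stretch of the path in which the bonds change the electronic energy at B3LYP-D3(BJ)/def2-SVP in the gas phase is 8.3 kcal/mol above the minimum at the reactant end of the path, with C1-C7 at 1.78 Å (bond order 0.85), O2-C5 at 2.52 Å (0.02).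

That leaves your question about the sequence of the two bonds, and here the computed path speaks plainly: along the path C1-C7 lags behind O2-C5.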